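What did the forecaster have in hand, and what was missing? It had the two drawn molecules, the product, the list of bonds that change, and the method to be used; it had no energy, no length and no bond order. To name the molecules: partner A is `C[C:9](C)=[CH:4]N`, which bears C4 and C9, and partner B is `N[CH:2]=[O:6]`, which bears C2 and O6. In the drawn structures C9 carries two methyl groups and C4 an amino group, C2 carries an amino group as well, and the product `C[C:9]1(C)[C@H:2](N)[O:6][C@H:4]1N` is a ring of four atoms that contains O6. C9-C2 forms and C4-O6 forms. C9-C4 drops to a single bond, and C2-O6 drops to a single bond.

How did the reasoning run from there? The forecaster reasoned that a thermal union of two double bonds into a small ring has no easy orbital route, so that the climb should be a costly one. It reasoned that C9 would act as the nucleophilic end of partner A, with the amino group on C4 expected to take up the positive charge left there. The forecaster judged C2 to be the electrophilic site, though it thought that the amino group on C2 would blunt it. O6 was expected to close onto C4 afterwards, so C9-C2 should be the tighter contact at the saddle point and C4-O6 the wider one. The forecaster argued that a deactivated carbonyl group, a small ring in the product and a carbon that turns quaternary should each add to the cost. With both contacts engaged yet still beyond their final lengths, the forecaster concluded that the transition state would be central.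

What has to be known before anything else? The geometry of the saddle point, where the reacting atoms form a ring of four. For the carbon-carbon contact, the optimised structure has a C9-C2 distance of 1.79 Å at the transition state, to be set beside a C9-C2 distance of 1.57 Å at the product end of the path. The blind forecast of 2.02 Å for C9-C2 at the transition state was 0.23 Å too long. And the contact to oxygen? Here the saddle point shows a C4-O6 distance of 2.21 Å, while the ring ends with a C4-O6 distance of 1.45 Å at the product end of the path. On this second length, the blind forecast of 2.25 Å for C4-O6 at the transition state was 0.04 Å too long, which counts as a hit.

A length alone does not say how much of a bond is there. What measure is used? For what comes next, the charges are IAO charges and the bond orders are of Wiberg's kind, in the IAO basis, at B3LYP-D3(BJ)/def2-SVP. By that measure, the bond order of C4-O6 at the transition state, 0.22, is smaller than that of C9-C2, 0.61. Counted as progress, C9-C2 stands at 66% of its change in bond order at the transition state, and C4-O6 stands at 25% of its change in bond order. The two former double bonds stand at a C9-C4 bond order of 1.11 and a C2-O6 bond order of 1.23. Does the route hold a resting point between the two closures? In the calculation, the path has a single stage, and along the path C9-C2 changes before C4-O6. Where has the charge gone? O6 carries -0.47 e on O6 at the reactant end of the path and -0.67 e on O6 at the transition state; C4 carries -0.05 e on C4 at the reactant end of the path and 0.15 e on C4 at the transition state.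

Where along the way does the saddle point lie? The figure to ask for is the mean progress: on average the two forming bonds stand at 45% of their change in bond order. As to its position, the blind forecast that the transition state would be central holds: this is a central transition state.

That leaves the height of the climb. An energy needs its convention stated: the level is M06-2X/def2-TZVP//B3LYP-D3(BJ)/def2-SVP in the gas phase and the energies are given in electronic energy, unless something else is named; a barrier is counted from the separated molecules. The computed path passes over a barrier of 43.3 kcal/mol in electronic energy above the separated molecules at M06-2X/def2-TZVP//B3LYP-D3(BJ)/def2-SVP in the gas phase. Against that figure, the blind forecast of 33.0 kcal/mol for the barrier in electronic energy above the separated molecules at M06-2X/def2-TZVP//B3LYP-D3(BJ)/def2-SVP in the gas phase was 10.3 kcal/mol too low.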